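`C[C@H]1[C@H](C(=O)N(C)C)[C@@H:6]2[C:4](=O)[O:9][C@H:8]1[CH:3]=[CH:7]2`

Two bonds have to break, C6-C4 and C8-O9, and no pair of atoms that starts apart has to be joined: `C[C@H]1[C@H](C(=O)N(C)C)[C@@H:6]2[C:4](=O)[O:9][C@H:8]1[CH:3]=[CH:7]2>>O=[C:4]=[O:9].C[C@H]1[C@H](C(=O)N(C)C)[CH:6]=[CH:7][CH:3]=[CH:8]1`. The step drawn here, read from left to right, is a retro-Diels-Alder loss of carbon dioxide from the bicyclic adduct of a 2-pyrone and an alkene. Reading the left side as a synthetic chemist, I see a bridged molecule with two bridgehead carbons, C6 and C8, each bearing one hydrogen. Three bridges of two atoms each run between them, and any two of these bridges, with the bridgeheads, make a six-membered ring. The first bridge is a cyclic ester: C4 sits on C6 and carries the carbonyl oxygen, while the ring oxygen O9 sits on C8. The second bridge is the alkene, with C7 on C6, C3 on C8 and a double bond C7-C3. The third is a saturated pair of carbons: the one on C6 carries the dimethylamide group and the one on C8 carries a methyl group. With C6-C4 and C8-O9 gone, the ester bridge leaves as carbon dioxide, and O9-C4 rises to a double bond. The carbocycle left behind is a cyclohexadiene: C6-C7 rises to a double bond, C3-C8 rises to a double bond, and C7-C3 drops to a single bond. C6 and C8, stereocentres in the adduct, are now alkene carbons, each bearing one hydrogen. Electronic energies in the gas phase, barriers from the reactant at its lowest located minimum; both levels on geometries from B3LYP-D3(BJ)/def2-SVP. From B3LYP-D3(BJ)/def2-SVP to ωB97M-V/def2-TZVP this step's barrier goes from 31.7 kcal/mol to 38.4 kcal/mol: by +6.7 kcal/mol. Among the 244 steps of its class computed alike the median move is +6.9 kcal/mol; between +6.3 kcal/mol and +7.3 kcal/mol lie eight of ten: this step lies inside that span. Take the barrier at B3LYP-D3(BJ)/def2-SVP of a next step computed alike and add the median of its class; the barrier at ωB97M-V/def2-TZVP should lie within 0.6 kcal/mol of that: of the steps counted, eight of ten or more bear that out. This step itself: 31.7 kcal/mol at B3LYP-D3(BJ)/def2-SVP against 38.4 kcal/mol at ωB97M-V/def2-TZVP, 6.7 kcal/mol apart; with the median added 38.6 kcal/mol, 0.2 kcal/mol apart: within the allowance. The 244 steps counted include this step.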